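The reaction as drawn is `Clc1cc(C(N(c2c(Cl)cc(c[c:2]2)N2CCCC2)C[CH:4]=[CH2:6])=O)c(O)cc1>>C1CCN(C1)c1cc(c2[c:2](c1)[C@H:4](CN2C(=O)c1cc(Cl)ccc1O)[CH2:6])Cl`. C2 is a ring carbon of the chlorinated aryl group, and it bears the open valence. One neighbour of C2 is the ring carbon that holds the amide nitrogen; the other is a ring carbon with hydrogen. The second carbon next to that nitrogen-bearing position holds the chlorine, and the pyrrolidine ring stands meta to C2. C4 is the inner alkene carbon of the allyl group, joined through a methylene group to the amide nitrogen. C6 is the terminal methylene carbon of the alkene. The amide carbonyl carries a second ring, with its own chlorine and a hydroxy group.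

The drawing shows an attack of an aryl radical on an allyl group that closes a five-membered ring.

Which bonds change? C4-C2 forms, and C6-C4 becomes single. No bond breaks as drawn, and the product has its open valence on C6.

How far apart are C4 and C2 in the transition state? The calculation yields C4-C2 measuring 2.27 Å at the saddle point, beside C4-C2 of length 1.52 Å in the path's last minimum.

What of C6-C4, the double bond of the allyl group? The optimised structures have C6-C4 of length 1.32 Å at the path's start, C6-C4 at 1.35 Å in the transition state and C6-C4 at 1.48 Å at the path's end.

What is the barrier, and where does the step finish? For the energies, numbers mean gas-phase electronic energy, measured from the reactant-side minimum. Energies and coordinates come from a neural network potential named OrbMol v2. The step has a barrier that comes to 5.0 kcal/mol. The closure of the ring comes with a reaction energy that comes to -30.2 kcal/mol from the first minimum to the last. One initial conformer underlies the barrier. The potential was trained to match ωB97M-V in def2-TZVPD.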